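Picture what the forecaster had on the desk: the drawn reactant, the drawn product, the list of bonds that change, and the question. What was missing? Every number of the calculation. So let us look at the same drawings.

The reactant is `C[C@H:9](c1cccc(F)c1)/[CH:1]=[CH:8]\[CH:7]=[CH2:2]`. C9 carries a methyl group, a ring of six carbons with a fluorine on it, the hydrogen H9 and the chain that runs through C1, C8 and C7 to the methylene end C2. The product is `C/[C:9](c1cccc(F)c1)=[CH:1]/[CH:8]=[CH:7]\[CH3:2]`. What has to happen? H9-C9 breaks and H9-C2 forms. In the drawing C9-C1 rises to a double bond and C1-C8 drops to a single bond. In the same drawing C8-C7 rises to a double bond and C7-C2 drops to a single bond. The hydrogen goes from one end of the five-carbon chain to the other, and the double bonds move over by one position.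

How did the forecast run from there? The forecaster pictured a pericyclic hydrogen shift in which H9 would bridge the two chain ends. It reasoned that both bonds to H9 should be roughly equally changed at the saddle point. The forecaster argued that the product should be somewhat more stable than the reactant, since the fluorinated ring would join the conjugated chain. From that it expected the bond to C9 to be only moderately stretched, and it expected the bond to C2 to be the longer of the pair. The forecaster judged the position of the transition state to be central. For the barrier, the forecaster thought of the unsubstituted shift as a starting value. It reasoned that the ring and the methyl group on C9 should stabilise the carbon that gives up the hydrogen, so the barrier should come out below that starting value. The fluorine was thought to count for nothing at its remote position.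

Now to the optimised structures, geometry to begin with. At the start the calculation has H9-C9 measuring 1.10 Å at the reactant end of the path. At the saddle point you find H9-C9 measuring 1.45 Å at the transition state. On this breaking bond, the forecast of 1.40 Å for H9-C9 came out 0.05 Å too short, which counts as a hit. And the other side of the hydrogen? The new contact appears as H9-C2 measuring 1.44 Å. The forecast of 1.46 Å for H9-C2 came out 0.02 Å too long, which counts as a hit. The saddle point carries a single imaginary frequency of 1537i cm-1, and of the stretching of the two forming and breaking bonds in the imaginary mode, H9-C9 makes up 52%.

How far have the bonds come? One convention is needed for that: by bond order is meant the Wiberg bond order in the IAO basis, by charge the IAO charge, at B3LYP-D3(BJ)/def2-SVP. The hydrogen is shared as H9-C9 with a bond order of 0.44 at the transition state and H9-C2 with a bond order of 0.46. The carbon chain shows C9-C1 with a bond order of 1.29, C1-C8 with a bond order of 1.51 and C8-C7 with a bond order of 1.41. Counted as progress, H9-C9 has covered 52% of the way to its product bond order, and H9-C2 has covered 47% of the way to its product bond order. Where on the path does that put the saddle point? The blind forecast that the transition state would be central holds: the saddle point is central.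

Does charge pile up on the travelling hydrogen? The analysis has H9 with a charge of 0.13 e at the reactant end of the path and then H9 with a charge of 0.13 e at the transition state.

That leaves the energies, and again a convention comes in front: barriers are counted from the minimum at the reactant end of the path; unless something else is named they are given in electronic energy, in the gas phase, at ωB97M-V/def2-TZVP//B3LYP-D3(BJ)/def2-SVP. The two ends of the path are separated by a reaction energy in electronic energy between the minima at the two ends of the path at ωB97M-V/def2-TZVP//B3LYP-D3(BJ)/def2-SVP in the gas phase that comes to -5.4 kcal/mol. How high is the climb? One answer of the computation is a barrier in electronic energy above the minimum at the reactant end of the path at B3LYP-D3(BJ)/def2-SVP in the gas phase that comes to 30.8 kcal/mol. Beside it you get a barrier in electronic energy above the minimum at the reactant end of the path at ωB97M-V/def2-TZVP//B3LYP-D3(BJ)/def2-SVP in the gas phase that comes to 35.8 kcal/mol. For the height of the climb, the blind forecast of 32.0 kcal/mol for the barrier in electronic energy above the minimum at the reactant end of the path at ωB97M-V/def2-TZVP//B3LYP-D3(BJ)/def2-SVP in the gas phase came out 3.8 kcal/mol too low.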